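The reactant is an open chain in which a methylene group joins a primary amide carbonyl to a carbon that bears a hydroxyl group and a double bond to the inner nitrogen of a hydrazone unit. In the product the carbamoyl group sits on that nitrogen, beside a hydroxyl-bearing terminal alkene.

`N/[N:1]=[C:2](\O)[CH2:7][C:5](N)=O>>N[N:1]([C:5](N)=O)[C:2](O)=[CH2:7]`

N1-C5 forms and C5-C7 breaks; the reacting atoms form a ring of four atoms at the transition state.

The IAO charges on the labelled atoms, at B3LYP-D3(BJ)/def2-SVP, in e, each at the reactant end of the path, at the transition state and at the product end: C5 0.44, 0.46, 0.48; C7 -0.32, -0.49, -0.46; C2 0.37, 0.41, 0.31; N1 -0.33, -0.10, -0.13.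

C7 is the methylene carbon between the amide carbonyl and the hydroxyl-bearing carbon, and it ends as the terminal carbon of the alkene; the largest shift toward negative charge among the labelled atoms on the way to the transition state is C7's: 0.17 e. N1 is the imine nitrogen, which carries the amino group on one side and the double bond to C2 on the other; on the way to the transition state N1 has become more positive by 0.23 e: the largest such shift among the labelled atoms.

Once more in the order reactant end of the path, transition state, product end, the bonds that change have these Wiberg orders (IAO basis, at B3LYP-D3(BJ)/def2-SVP): N1-C5 0.00, 0.67, 1.05; C5-C7 0.94, 0.51, 0.01; C2-C7 1.00, 1.12, 1.72; N1-C2 1.70, 1.49, 1.03.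

The carbamoyl carbon C5 is held at the transition state between the nitrogen N1 and the carbon C7, and of the bonds that form or break, N1-C5, which forms, has come furthest at the transition state, 63% of its change in bond order, and C5-C7, which breaks, least, 46%. A synchronicity of 1 would mean that the bonds that form or break (N1-C5 and C5-C7) have all gone through the same share of their change in bond order at the transition state; it is 0.85, and the bonds that only change their order are not counted in it. The Wiberg orders of an atom's own changing bonds, summed at the reactant end of the path, then at the transition state, then at the product end: C7 (C5-C7 and C2-C7): 1.94, 1.63, 1.73, with its lowest value at the transition state; N1 (N1-C5 and N1-C2): 1.70, 2.16, 2.08, with a value at the transition state that is neither its lowest nor its highest by as much as 0.10.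

For this migration of the carbamoyl group from carbon to nitrogen the calculation gives a barrier in electronic energy above the minimum at the reactant end of the path at ωB97M-V/def2-TZVP//B3LYP-D3(BJ)/def2-SVP in the gas phase that comes to 58.6 kcal/mol.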